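`CN(C)C(=O)[C:5]1=[CH:3][CH2:4][S:1](=O)(=O)[CH2:7]1`

Two bonds have to break here, C4-S1 and C7-S1. Both run to S1, and with them gone that sulfur leaves the five-membered ring of `CN(C)C(=O)[C:5]1=[CH:3][CH2:4][S:1](=O)(=O)[CH2:7]1` as sulfur dioxide, `O=S=O`. The carbon frame has to reorganise in the same step: C3-C5 drops to a single bond, C4-C3 rises to a double bond, and C5-C7 rises to a double bond. The dimethylamide group stays on C5 throughout, and the carbon product is the diene `C=CC(=C)C(=O)N(C)C`.

A synthetic chemist likes one figure to plan around, but the barrier for this step belongs to the level that produced it. How high is the climb to the saddle point? How much does that figure change from level to level? And what does the whole step cost, from the ring to the two separate molecules?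

The saddle point and the minima on both sides were optimised at B3LYP-D3(BJ)/def2-SVP, and each of the other levels is a single point on those geometries. Unless something else is named, an energy here is an electronic energy at B3LYP-D3(BJ)/def2-SVP in the gas phase, and a barrier is counted from the reactant at its lowest located minimum. On its own geometries, the ring opens over a barrier of 18.7 kcal/mol in electronic energy above the reactant at its lowest located minimum at B3LYP-D3(BJ)/def2-SVP in the gas phase.

Now the single points, one name after another. The opening one returns a barrier of 18.6 kcal/mol in electronic energy above the reactant at its lowest located minimum at B3LYP/def2-SVP//B3LYP-D3(BJ)/def2-SVP in the gas phase. With the basis set swapped, the step has a barrier of 21.4 kcal/mol in electronic energy above the reactant at its lowest located minimum at B3LYP-D3(BJ)/6-31G(d)//B3LYP-D3(BJ)/def2-SVP in the gas phase. The next name brings a barrier of 26.7 kcal/mol in electronic energy above the reactant at its lowest located minimum at PBE0-D3(BJ)/def2-SVP//B3LYP-D3(BJ)/def2-SVP in the gas phase. Another level gives the loss of sulfur dioxide a barrier of 29.0 kcal/mol in electronic energy above the reactant at its lowest located minimum at M06-2X/6-31G(d)//B3LYP-D3(BJ)/def2-SVP in the gas phase. The closing single point of the series yields a barrier of 27.7 kcal/mol in electronic energy above the reactant at its lowest located minimum at M06-2X/6-311+G(d,p)//B3LYP-D3(BJ)/def2-SVP in the gas phase.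

Now the whole step, from the ring to the diene and sulfur dioxide apart. The geometries' own level has a 9.4 kcal/mol reaction energy in electronic energy between the separate, relaxed molecules of the two sides at B3LYP-D3(BJ)/def2-SVP in the gas phase. The single points, in the same order, start with a 2.9 kcal/mol reaction energy in electronic energy between the separate, relaxed molecules of the two sides at B3LYP/def2-SVP//B3LYP-D3(BJ)/def2-SVP in the gas phase. Next stands a 12.7 kcal/mol reaction energy in electronic energy between the separate, relaxed molecules of the two sides at B3LYP-D3(BJ)/6-31G(d)//B3LYP-D3(BJ)/def2-SVP in the gas phase. Then comes a 21.2 kcal/mol reaction energy in electronic energy between the separate, relaxed molecules of the two sides at PBE0-D3(BJ)/def2-SVP//B3LYP-D3(BJ)/def2-SVP in the gas phase. The series goes on with a 16.7 kcal/mol reaction energy in electronic energy between the separate, relaxed molecules of the two sides at M06-2X/6-31G(d)//B3LYP-D3(BJ)/def2-SVP in the gas phase. It closes with a 14.2 kcal/mol reaction energy in electronic energy between the separate, relaxed molecules of the two sides at M06-2X/6-311+G(d,p)//B3LYP-D3(BJ)/def2-SVP in the gas phase.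

Back to the barrier, with each single point set against the level of the geometries, in the same order. For the opening pair, in electronic energy in the gas phase, the change from B3LYP-D3(BJ)/def2-SVP to B3LYP/def2-SVP//B3LYP-D3(BJ)/def2-SVP moves the barrier, counted from the reactant at its lowest located minimum, by 0.1 kcal/mol, which counts as about the same. With the basis set swapped, in electronic energy in the gas phase, the change from B3LYP-D3(BJ)/def2-SVP to B3LYP-D3(BJ)/6-31G(d)//B3LYP-D3(BJ)/def2-SVP raises the barrier, counted from the reactant at its lowest located minimum, by 2.7 kcal/mol. For the next name, in electronic energy in the gas phase, the change from B3LYP-D3(BJ)/def2-SVP to PBE0-D3(BJ)/def2-SVP//B3LYP-D3(BJ)/def2-SVP raises the barrier, counted from the reactant at its lowest located minimum, by 8.0 kcal/mol. Then, in electronic energy in the gas phase, the change from B3LYP-D3(BJ)/def2-SVP to M06-2X/6-31G(d)//B3LYP-D3(BJ)/def2-SVP raises the barrier, counted from the reactant at its lowest located minimum, by 10.3 kcal/mol. For the closing single point, in electronic energy in the gas phase, the change from B3LYP-D3(BJ)/def2-SVP to M06-2X/6-311+G(d,p)//B3LYP-D3(BJ)/def2-SVP raises the barrier, counted from the reactant at its lowest located minimum, by 9.1 kcal/mol.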